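`CC(C)(c1cccc(Cl)c1)[C:3]#[CH:5].C[S:1][OH:6]>>CC(C)(c1cccc(Cl)c1)[C:3](=[CH2:5])[S@@:1](C)=[O:6]`

`CC(C)(C=O)[C:3]#[CH:5].C[S:1][OH:6]>>CC(C)(C=O)[C:3](=[CH2:5])[S@@:1](C)=[O:6]`

As drawn, from left to right, either reaction is a syn addition of a sulfenic acid to an alkyne over five centres, giving the vinyl sulfoxide.

The single change between the two structures: the 3-chlorophenyl member has a 3-chlorophenyl ring where the formyl member has a formyl group. Everything else in the two drawings is identical. The changed group hangs on a quaternary carbon that also holds two methyl groups and is bonded to C3. That quaternary carbon is the atom next to the reacting alkyne carbon, and the changed group is one bond further off, on no reacting atom. In the 3-chlorophenyl member, a ring carbon makes the attachment, with chlorine meta to it. In the formyl member, the attached atom is the aldehyde carbon, which holds a hydrogen and a double-bonded oxygen.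

Each alkyne is terminal: C3 is the inner carbon and C5 the outer one, which holds a hydrogen. The partner is methanesulfenic acid in both reactions: S1 has a methyl group and is bonded to O6, and O6 holds H6. Two bonds form and one breaks, the same in both reactions: C5-H6 forms, C3-S1 forms, O6-H6 breaks. C5-C3 is drawn triple on the left and double on the right, and the sulfur-oxygen bond is drawn single on the left and double on the right. In each product, C3 holds S1 and the quaternary carbon, and C5 is a methylene end. Sulfur carries its methyl group, O6 and C3, and is drawn with a defined configuration.

Gaps of 1.0 kcal/mol or less are left uncalled; the geometries come from the gas phase for both media; the numbers compared are electronic energies at B3LYP-D3(BJ)/def2-SVP; both members' barriers are counted from the separated molecules.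

The barriers in the gas phase are 3.2 kcal/mol for the 3-chlorophenyl member and 6.2 kcal/mol for the formyl member; the gap is 3.0 kcal/mol, and the lower barrier is the 3-chlorophenyl member's.

In a conductor-like polarizable continuum model of toluene one finds a barrier of 5.1 kcal/mol for the 3-chlorophenyl member and of 7.8 kcal/mol for the formyl member, a gap of 2.7 kcal/mol with the 3-chlorophenyl member as the lower.

The barriers move by +1.9 kcal/mol for the 3-chlorophenyl member and by +1.6 kcal/mol for the formyl member between the gas phase and the conductor-like model of toluene; taken as the formyl member's barrier less the 3-chlorophenyl member's, the gap is +3.0 kcal/mol in the gas phase and +2.7 kcal/mol in the conductor-like model of toluene, a move of 0.3 kcal/mol.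

Over 212 counted pairs, made of 169 reactions of this class, a gap moves by 0.2 kcal/mol in the median where a barrier moves by 1.7 kcal/mol (sizes alone), and by 0.4 kcal/mol or less in eight pairs of ten; among the 99 pairs with a called gap in the gas phase the order is the same in the conductor-like model of toluene for 94, the other way round for none and too close to call for 5; this pair is one of those counted.

Should a further pair of this class come up, the estimate of the gap in the conductor-like model of toluene is the gap in the gas phase, to within 0.4 kcal/mol in eight cases of ten; a single barrier is another matter: its median move, 1.7 kcal/mol, is at least twice the gap's, 0.2 kcal/mol; the 0.4 kcal/mol comes from the spread of the gaps' moves and says nothing of the error of the continuum model.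

With 0.3 kcal/mol, the move of this pair's gap lies within the allowance of 0.4 kcal/mol; the 3-chlorophenyl member has the lower barrier in the gas phase and in the conductor-like model of toluene alike: the order holds.

How often such an estimate holds was counted on some computed cases of the class; for further cases it may hold less often.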